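Note to self, so I can reread this cold. The forecaster could see the structures, the bonds that change, the level, the medium and what was asked, but it saw no number from the calculation. It had no energy, no length and no bond order to lean on. So I start where it started, with the drawing: `CC(C)C[C:8]1=[CH:3][CH:4]=[CH:6][C@@:9]1(C)[CH:5]=O>>CC(C)C[C:8]1=[C:9](C)[C@H:6]([CH:5]=O)[CH:4]=[CH:3]1`.

Walk the left side slowly. The ring has five carbons. Going round it: C9, C8, C3, C4, C6, and back to C9. C9 is the saturated ring carbon, and it carries a methyl group and the formyl carbon C5. C8 carries the isobutyl group. The two ring double bonds are drawn at C3-C8 and C6-C4.

Now the right side. The formyl carbon sits on C6, which has picked up a saturated centre's shape and keeps its hydrogen. C9 still has its methyl group but is now an alkene carbon, double-bonded to C8, which keeps the isobutyl group. So C5-C6 forms and C5-C9 breaks. Reading the drawn ring, C9-C8 and C4-C3 rise to double bonds, while C6-C4 and C3-C8 drop to single bonds.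

The step drawn here, read from left to right, is a [1,5]-sigmatropic shift of an acyl group around a cyclopentadiene ring.

Now the forecast, from the structures alone. The forecaster pictured a bridged transition state with C5 bound partially to both C6 and C9. The forecaster reasoned that the carbonyl pi system could accept electron density from the diene in that bridged geometry. That help should bring the barrier below that of a methyl shift. The forecaster expected it to stay above that of a hydrogen shift.

The forecaster also looked at the product. The forecaster reasoned that the new diene would be more substituted, so the step should release energy. The forecaster argued that such a step would have its transition state displaced toward the reactant, and it concluded that the transition state would be early. For the lengths, the forecaster expected both partial bonds to be stretched, with the breaking bond C5-C9 shorter than the forming bond C5-C6.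

Now to the calculation, where here the level is M06-2X/def2-TZVP//B3LYP-D3(BJ)/def2-SVP in the gas phase, energies are told in electronic energy and a barrier is measured from the reactant at its lowest located minimum, save where something else is named. How high is the climb? The calculation gives a barrier of 13.2 kcal/mol at M06-2X/def2-TZVP//B3LYP-D3(BJ)/def2-SVP in the gas phase, in electronic energy, above the reactant at its lowest located minimum. The blind forecast of 22.0 kcal/mol for the barrier in electronic energy above the reactant at its lowest located minimum at M06-2X/def2-TZVP//B3LYP-D3(BJ)/def2-SVP in the gas phase proved 8.8 kcal/mol too high.

Next, the geometry at the top of that climb. For the bond being broken, the optimised structures have C5-C9 at 1.55 Å at the reactant end of the path and C5-C9 at 1.83 Å at the transition state. On this bond, the forecast of 2.05 Å for C5-C9 proved 0.22 Å too long. For the bond being made, the optimised structures have C5-C6 at 1.53 Å at the product end of the path and C5-C6 at 1.84 Å at the transition state. The forecast of 2.20 Å for C5-C6 proved 0.36 Å too long. Setting the pair side by side, C5-C6 at the transition state, 1.84 Å, and C5-C9, 1.83 Å, are about the same.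

On to the electronic side, where the charges are IAO charges and the bond orders are of Wiberg's kind, in the IAO basis, at B3LYP-D3(BJ)/def2-SVP. Around the formyl carbon stand C5-C6 with a bond order of 0.47 at the transition state and C5-C9 with a bond order of 0.47. In terms of progress, C5-C6 has made 47% of its change in bond order, and C5-C9 has made 49% of its change in bond order. C5-C9 and C5-C6 are about equally far along at the transition state, and along the path C5-C9 and C5-C6 change together.

Round the ring, the bonds drawn to turn double have C9-C8 with a bond order of 1.24 at the transition state and C4-C3 with a bond order of 1.44. The bonds drawn to turn single have C3-C8 with a bond order of 1.41 and C6-C4 with a bond order of 1.31.

Charges go beside these. The formyl carbon comes with C5 with a charge of 0.27 e at the reactant end of the path and C5 with a charge of 0.26 e at the transition state. The ring carbon it leaves has C9 with a charge of -0.02 e at the reactant end of the path and C9 with a charge of 0.01 e at the transition state. The ring carbon it joins has C6 with a charge of -0.15 e at the reactant end of the path and C6 with a charge of -0.15 e at the transition state.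

Last question: what does the whole path look like? The path has a single stage. On average the two forming and breaking bonds stand at 48% of their change in bond order at the transition state. On where the saddle stands along that path, the blind forecast that the transition state would be early does not hold: the transition state is central.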